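`CO[NH2+:5]/[C:3](=C/[Si](C)(C)C)[O-:2].[OH2:8]`

Four bonds have to change here: H5-O8 and O2-H8 form, and H5-N5 and O8-H8 break. The reaction as drawn is `CO[NH2+:5]/[C:3](=C/[Si](C)(C)C)[O-:2].[OH2:8]>>CO[NH:5]/[C:3](=C/[Si](C)(C)C)[OH:2].[OH2:8]`. The step drawn here, read from left to right, is a proton transfer step of an addition of a nitrogen nucleophile to a heterocumulene (the proton moves in the zwitterion over one relay molecule).

On the left stands `CO[NH2+:5]/[C:3](=C/[Si](C)(C)C)[O-:2]`. Its nitrogen N5 carries a methoxy group, C3, H5 and one further hydrogen, and it bears the formal positive charge. C3 also carries O2, which bears the formal negative charge, and C3 is double-bonded to a carbon that holds the trimethylsilyl group. The partner is one water molecule, `[OH2:8]`, with O8 and H8 as its named atoms. N5 and O2 both sit on C3, so one hydrogen leaves one neighbour of C3 and another hydrogen arrives on the other neighbour. O8 gives H8 to O2 and takes H5 from N5, so water comes out as water again. On the right stands `CO[NH:5]/[C:3](=C/[Si](C)(C)C)[OH:2]`, with both formal charges gone: N5 keeps one hydrogen and O2 holds the former H8. Beside it stands the new water, `[OH2:8]`, in which O8 holds the former H5. The methoxy group and the trimethylsilyl group stay as they are in the drawing.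

Here the level is B3LYP-D3(BJ)/ma-def2-SVP (with p functions on hydrogen) in a conductor-like polarizable continuum model of water, energies are told in electronic energy and a barrier is measured from the complex of the two partners, save where something else is named; the geometries were optimised in that medium too. Bond orders are Wiberg bond orders in the IAO basis. Along the path the bonds change in one stage.

Watch H5 and H8: the point at 26% of the stretch of the path in which the bonds change has an electronic energy at B3LYP-D3(BJ)/ma-def2-SVP (with p functions on hydrogen) in a conductor-like polarizable continuum model of water of 4.5 kcal/mol above the complex of the two partners, with 1.51 Å for H5-O8 (bond order 0.20), 1.45 Å for O2-H8 (0.23), 1.08 Å for H5-N5 (0.68), 1.03 Å for O8-H8 (0.64).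

Where along the path does the transition state lie? The transition state comes at 39% of the stretch of the path in which the bonds change.

Where do H5 and H8 stand at that point? The point at 39% of the stretch of the path in which the bonds change has an electronic energy at B3LYP-D3(BJ)/ma-def2-SVP (with p functions on hydrogen) in a conductor-like polarizable continuum model of water of 8.9 kcal/mol above the complex of the two partners, with 1.33 Å for H5-O8 (bond order 0.35), 1.19 Å for O2-H8 (0.46), 1.20 Å for H5-N5 (0.53), 1.25 Å for O8-H8 (0.42).

How high is the step? In the calculation it has an 8.9 kcal/mol barrier in electronic energy above the complex of the two partners at B3LYP-D3(BJ)/ma-def2-SVP (with p functions on hydrogen) in a conductor-like polarizable continuum model of water. Next to it stands a 10.5 kcal/mol barrier in electronic energy above the complex of the two partners at ωB97M-V/def2-TZVP//B3LYP-D3(BJ)/ma-def2-SVP (with p functions on hydrogen) in a conductor-like polarizable continuum model of water.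

How far along are the four bonds at the transition state, counted by their bond orders? At the transition state the four forming and breaking bonds stand, on average, at 44% of their change in bond order; under 40% counts as early and over 60% as late, so it is central; the per cent of the stretch measures something else, the place on the way.

Which of the two bonds at H5 has come further at that point? At the transition state, H5-O8 and H5-N5 are about equally far along.

And how does H5-N5 stand against the two bonds at H8? At the transition state, O2-H8 is further along than H5-N5, and at the transition state, H5-N5 is less advanced than O8-H8.

Do the two bonds at H8 change one after the other, or together? Along the path O2-H8 and O8-H8 change together.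

Where does each of those two bonds reach its halfway mark? O2-H8 is half changed at 37% of the stretch of the path in which the bonds change, and O8-H8 is half changed at 38% of that stretch.

And the two bonds at H5? H5-O8 is half changed at 44% of that stretch, and H5-N5 is half changed at 45% of that stretch.

Watch H5-N5 and O8-H8 once more: the point at 94% of the stretch of the path in which the bonds change has an electronic energy at B3LYP-D3(BJ)/ma-def2-SVP (with p functions on hydrogen) in a conductor-like polarizable continuum model of water of 5.8 kcal/mol below the complex of the two partners, with 0.99 Å for H5-O8 (bond order 0.76), 0.99 Å for O2-H8 (0.73), 1.85 Å for H5-N5 (0.11), 1.74 Å for O8-H8 (0.12). At 94% of that stretch the path is not yet at its end: the energy there lies 3.0 kcal/mol above the minimum at the product end of the path. The calculation gives a reaction energy of -8.8 kcal/mol in electronic energy between the minima at the two ends of the path at B3LYP-D3(BJ)/ma-def2-SVP (with p functions on hydrogen) in a conductor-like polarizable continuum model of water.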